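`O=c1o[cH:8][cH:4][cH:3][cH:2]1.FC(F)(F)c1cccc([CH:7]=[CH2:6])c1`

The bonds to make are C2-C7 and C8-C6, in the reaction drawn as `O=c1o[cH:8][cH:4][cH:3][cH:2]1.FC(F)(F)c1cccc([CH:7]=[CH2:6])c1>>O=C1O[C@@H:8]2[CH:4]=[CH:3][C@H:2]1[C@@H:7](c1cccc(C(F)(F)F)c1)[CH2:6]2`. As drawn, from left to right, this step is a Diels-Alder reaction of a 2-pyrone with an alkene. No bond has to be broken outright. The pyrone, `O=c1o[cH:8][cH:4][cH:3][cH:2]1`, is a ring of carbon atoms closed by a single ring oxygen. Its unlabelled ring carbon carries the carbonyl oxygen and is joined on one side to the ring oxygen and on the other to C2. From C2 the ring runs through C3 and C4 to C8, which closes back onto the ring oxygen. Drawn with localised bonds, C2-C3 and C4-C8 are double and C3-C4 is single. Each of these four carbons bears one hydrogen. The alkene, `FC(F)(F)c1cccc([CH:7]=[CH2:6])c1`, has C7 and C6 joined by a double bond. C6 is a methylene end with two hydrogens. C7 bears one hydrogen and a benzene ring, and that ring carries a trifluoromethyl group meta to C7. C2-C3 drops to a single bond, C4-C8 drops to a single bond, C7-C6 drops to a single bond, and C3-C4 rises to a double bond. The product, `O=C1O[C@@H:8]2[CH:4]=[CH:3][C@H:2]1[C@@H:7](c1cccc(C(F)(F)F)c1)[CH2:6]2`, has a new all-carbon ring made of C2, C3, C4, C8, C6 and C7, and the carbonyl carbon and ring oxygen now form a bridge between C2 and C8. These two are bridgehead carbons with one hydrogen each, C2 bearing the carbonyl carbon and C8 the ring oxygen. C7 bears the aryl ring and one hydrogen, and C6 is a ring methylene. The two barriers told here count from the separated molecules; in this class two molecules meet at the saddle point; all at B3LYP-D3(BJ)/def2-SVP, geometries and harmonic frequencies too, as ideal gases at 298.15 K and 1 atm each. The Gibbs free energy of activation is the electronic barrier plus the changes in zero-point energy and thermal enthalpy, plus the entropy term, which is minus the temperature times the change in entropy. A correction of +14.9 kcal/mol leads from this step's barrier of 13.2 kcal/mol in electronic energy to 28.1 kcal/mol in free energy. The entropy term alone comes to +14.2 kcal/mol: at the saddle point two molecules move as one unit, and free motion has turned into vibration. +15.5 kcal/mol is the median correction over 180 of the class's steps, and +14.8 kcal/mol to +16.3 kcal/mol holds four in five of them; the step told here lies inside that range. With 15.5 kcal/mol added, the electronic barrier met the barrier in free energy within 0.8 kcal/mol in at least four of five counted steps; the same serves for a further step of the class. Checked on this step itself: 28.7 kcal/mol from the rule, 28.1 kcal/mol from the calculation, a distance of 0.6 kcal/mol, inside the margin.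

How often such an estimate holds was counted on some computed cases of the class; for further cases it may hold less often.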